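The problem as set: `N[O:8][CH3:4].C/[CH:9]=[CH:7]\O>>C[C@@H:9]([O:8]N)[C@H:7](O)[CH3:4]`. The methoxyamine `[CH3:4][O:8]N` and the enol `C/[CH:9]=[CH:7]\O` give one molecule, `[CH3:4][C@@H:7](O)[C@@H:9](C)[O:8]N`, in one step. How high is the barrier, and which of the two new bonds, C4-C7 or O8-C9, has come further at the transition state? The convention for the answer is this: what follows is electronic energy at B3LYP-D3/TZVP in the gas phase wherever nothing else is named, with each barrier counted from the separate reactants, each as the data set optimised it on its own. The saddle point and the energies, at B3LYP-D3/TZVP, come from the RGD1 data set, which assigned the saddle point to this reaction with a trained classifier and reports no path followed from it at a DFT level; ours, on the data set's geometries, are the bond orders and charges, at B3LYP-D3(BJ)/def2-SVP.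

The solution begins with the drawn structures. In the reactant `N[O:8][CH3:4]` the methyl carbon C4 is bonded to O8, and O8 carries the amino group. In the enol `C/[CH:9]=[CH:7]\O` C7 carries the hydroxyl group and C9 carries a methyl group. In the product `C[C@@H:9]([O:8]N)[C@H:7](O)[CH3:4]` the methyl carbon C4 sits on C7 and the aminooxy oxygen O8 sits on C9. Three bonds are made or lost between the two pictures. C4-C7 forms. O8-C9 forms. C4-O8 breaks. C7-C9 drops to a single bond. The four reacting atoms C4, O8, C9 and C7 make up a ring of four at the saddle point.

What would one say about the height of the barrier from the structures alone? The forecaster pictured a tight four-centre arrangement with the methyl carbon sitting between O8 and C7 as in a substitution at carbon. It reasoned that the hydroxyl group on C7 should push electron density onto C9, so that C9 should be the nucleophilic carbon of the enol. The forecaster argued that the electrophilic methyl group would go to the unwilling carbon and that the donor oxygen would go to the nucleophilic one. The amino group was thought to give the departing oxygen limited help. A four-centre transfer of a saturated carbon with mismatched polarity should therefore cost a great deal of energy.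

The calculation gives a barrier in electronic energy at B3LYP-D3/TZVP in the gas phase (above the separate reactants, each as the data set optimised it on its own) that comes to 66.8 kcal/mol. On the barrier: the blind forecast of 60.0 kcal/mol for the barrier in electronic energy at B3LYP-D3/TZVP in the gas phase (above the separate reactants, each as the data set optimised it on its own) came out 6.8 kcal/mol too low. For the balance between the two sides the calculation gives a reaction energy in electronic energy at B3LYP-D3/TZVP in the gas phase (between the molecules of the two sides, each as the data set optimised it on its own) that comes to -24.0 kcal/mol. For the way back it gives a 90.7 kcal/mol reverse barrier in electronic energy at B3LYP-D3/TZVP in the gas phase (above the product as the data set optimised it on its own).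

Next come the distances in the four-membered ring. The forecaster reasoned that a methyl carbon in transfer should have both partial bonds at about the same stretch. It thought the carbon-carbon contact should be the longer of the two new ones, since a carbon-carbon bond is the longer kind. The oxygen closing onto an alkene carbon in a tight ring was expected to stand somewhat closer.

The saddle point of the calculation shows lengths of 2.33 Å for C4-C7 and 1.98 Å for O8-C9 and 2.10 Å for C4-O8 at the transition state. On the carbon-carbon contact: the forecast of 2.15 Å for C4-C7 came out 0.18 Å too short. On the oxygen-carbon contact: the forecast of 1.95 Å for O8-C9 came out 0.03 Å too short, which counts as a hit.

How far has each bond come? That takes bond orders, and here charges are IAO charges and bond orders are Wiberg bond orders in the IAO basis, at B3LYP-D3(BJ)/def2-SVP on the data set's geometries. The calculation finds a C4-C7 bond order of 0.41 at the transition state and an O8-C9 bond order of 0.38, beside a C4-O8 bond order of 0.42. The former double bond of the enol has a C7-C9 bond order of 1.41. As shares of the whole change: C4-C7 has made 41% of its change in bond order, and O8-C9 has made 40% of its change in bond order. For the breaking bond, C4-O8 has made 57% of its change in bond order. On the position of the saddle point between the two sides: this is a central transition state.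

Answer: a barrier of 66.8 kcal/mol in electronic energy at B3LYP-D3/TZVP in the gas phase (above the separate reactants, each as the data set optimised it on its own); C4-C7 and O8-C9 equally far along at the transition state. A second calculation, at the more reliable ωB97M-V/def2-TZVP//B3LYP-D3(BJ)/def2-SVP and with each molecule at its lowest located minimum, gives this step a forward barrier of 79.8 kcal/mol.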